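`Br[C:9]#[N+:3][O-:4].C[C:8](C)=[CH:5]c1cccc(F)c1`

Five atoms make the ring I have to watch: C9, N3, O4, C8 and C5. I write the step down before anything else: `Br[C:9]#[N+:3][O-:4].C[C:8](C)=[CH:5]c1cccc(F)c1>>C[C:8]1(C)[O:4][N:3]=[C:9](Br)[C@@H:5]1c1cccc(F)c1`. C9 carries the bromine and is bonded to N3, and N3 is bonded to O4. C8 carries the two methyl groups. C5 carries one hydrogen and the fluorophenyl group. Two bonds form: C9-C5 and O4-C8. C5-C8 drops to a single bond, and C9-N3 drops from a triple to a double bond. The step drawn here, read from left to right, is a 1,3-dipolar cycloaddition of a nitrile oxide to an alkene.

Now the open questions. How high is the climb to the saddle point? Which kind of energy am I quoting? Where does the count start?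

I fix my convention: energies are given in electronic energy at ωB97M-V/def2-TZVP//B3LYP-D3(BJ)/def2-SVP in the gas phase and a barrier is counted from the separated molecules, unless something else is named. I start from the electronic energy, and the calculation finds a 9.4 kcal/mol barrier at ωB97M-V/def2-TZVP//B3LYP-D3(BJ)/def2-SVP in the gas phase, in electronic energy, above the separated molecules.

Zero-point energy is my next stop. This kind of energy gives a 9.7 kcal/mol barrier at ωB97M-V/def2-TZVP//B3LYP-D3(BJ)/def2-SVP in the gas phase, in electronic energy with zero-point energy, above the separated molecules. I note the shift too: going from electronic energy to electronic energy with zero-point energy at B3LYP-D3(BJ)/def2-SVP in the gas phase moves the barrier, counted from the separated molecules, by 0.3 kcal/mol: the two values count as about the same.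

Going from electronic energy to enthalpy at B3LYP-D3(BJ)/def2-SVP in the gas phase moves the barrier, counted from the separated molecules, by 0.2 kcal/mol: the two values count as about the same.

Now free energy. Here I have a 21.9 kcal/mol barrier at ωB97M-V/def2-TZVP//B3LYP-D3(BJ)/def2-SVP in the gas phase, in free energy (harmonic, 1 atm), above the separated molecules. I record the shift: going from electronic energy to free energy (harmonic, 1 atm) at B3LYP-D3(BJ)/def2-SVP in the gas phase raises the barrier, counted from the separated molecules, by 12.5 kcal/mol.

I turn to the low modes. In the treatment after Grimme, each vibration's entropy lies between that of a harmonic oscillator and that of a free rotor, the softer the vibration the closer to the rotor, while zero-point energy and enthalpy stay harmonic. With it I get a 22.3 kcal/mol barrier at ωB97M-V/def2-TZVP//B3LYP-D3(BJ)/def2-SVP in the gas phase, in free energy (low modes after Grimme, 1 atm), above the separated molecules.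

The standard state is the last thing I change. I write down a 20.0 kcal/mol barrier at ωB97M-V/def2-TZVP//B3LYP-D3(BJ)/def2-SVP in the gas phase, in free energy (harmonic, 1 M), above the separated molecules. With the low modes treated after Grimme, I have a 20.4 kcal/mol barrier at ωB97M-V/def2-TZVP//B3LYP-D3(BJ)/def2-SVP in the gas phase, in free energy (low modes after Grimme, 1 M), above the separated molecules.

That settles the kinds of energy. Now I move the zero. The two partners also form a complex, and that minimum stands at the reactant end of the path. Counting from it, I get a 15.9 kcal/mol barrier at ωB97M-V/def2-TZVP//B3LYP-D3(BJ)/def2-SVP in the gas phase, in electronic energy, above the complex of the two partners. The same zero in free energy gives a 17.7 kcal/mol barrier at ωB97M-V/def2-TZVP//B3LYP-D3(BJ)/def2-SVP in the gas phase, in free energy (harmonic, 1 atm), above the complex of the two partners.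

How far apart do the two zeros lie? Counted from the complex of the two partners the barrier in electronic energy at B3LYP-D3(BJ)/def2-SVP in the gas phase is 8.5 kcal/mol higher than counted from the separated molecules. One caution: in a basis of this size each partner borrows the other's basis functions once the two are close, which lowers the complex and the transition state by a few kcal/mol against the separated molecules (basis-set superposition).

Last, I look at where the step leads. The path has a reaction energy of -43.4 kcal/mol at B3LYP-D3(BJ)/def2-SVP in the gas phase, in electronic energy, between the minima at the two ends of the path. The step has a reaction energy of -53.9 kcal/mol at ωB97M-V/def2-TZVP//B3LYP-D3(BJ)/def2-SVP in the gas phase, in electronic energy, between the minima at the two ends of the path.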